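Trust nothing that the drawing cannot show, and start with the drawing itself: `CC[C:6]#[N+:5][N-:9]C.CS[C:7]#[CH:3]>>CC[c:6]1[n:5][n:9](C)[c:7](SC)[cH:3]1`. Read the left side atom by atom. In `CC[C:6]#[N+:5][N-:9]C` an ethyl group sits on C6, and C6 is joined to N5 by a triple bond. N5 bears the formal positive charge and stands between C6 and N9. N9 bears the formal negative charge and carries a methyl group. In `CS[C:7]#[CH:3]` a methylthio group sits on C7, a single hydrogen sits on C3, and a triple bond joins C7 to C3. The right side, `CC[c:6]1[n:5][n:9](C)[c:7](SC)[cH:3]1`, holds a five-membered ring. The ethyl group stays on C6, the methyl group on N9, and the methylthio group on C7. Two bonds form: C6-C3 and N9-C7. So the carbon with the ethyl group meets the carbon with the hydrogen, and the nitrogen with the methyl group meets the carbon with the sulfur. The step drawn here, read from left to right, is a 1,3-dipolar cycloaddition of a nitrile imine to an alkyne.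

That much the drawing gives; the rest has to come from a calculation, and a sceptic wants its terms stated. The level is B3LYP-D3(BJ)/def2-SVP in the gas phase, the energies are given in electronic energy and a barrier is counted from the complex of the two partners, unless something else is named. Bond orders are Wiberg bond orders in the IAO basis.

Begin at C6 and C3, and at N9 and C7, the pairs that must end up bonded. How far apart do they stand near the start of that change? 1% into the stretch of the path in which the bonds change, the electronic energy at B3LYP-D3(BJ)/def2-SVP in the gas phase stands at 4.2 kcal/mol above the complex of the two partners; C6-C3 is 2.56 Å long (bond order 0.09), N9-C7 is 2.73 Å long (0.06).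

Where on the way does the transition state lie? The transition state comes at 18% of the stretch of the path in which the bonds change. How high is the climb to it? The climb comes out as a 5.8 kcal/mol barrier at B3LYP-D3(BJ)/def2-SVP in the gas phase, in electronic energy, above the complex of the two partners. Beside it stands an 8.1 kcal/mol barrier at ωB97M-V/def2-TZVP//B3LYP-D3(BJ)/def2-SVP in the gas phase, in electronic energy, above the complex of the two partners. How far have the two forming bonds come at that point? At the transition state the two forming bonds stand, on average, at 14% of their change in bond order; under 40% counts as early and over 60% as late, so it is early; the per cent of the stretch measures something else, the place on the way. Along the path the bonds change in one stage.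

What do C6-C3 and N9-C7 measure at a point further along the stretch? 74% into the stretch of the path in which the bonds change, the electronic energy at B3LYP-D3(BJ)/def2-SVP in the gas phase stands at 49.8 kcal/mol below the complex of the two partners; C6-C3 is 1.53 Å long (bond order 1.07), N9-C7 is 1.83 Å long (0.85). At 74% of that stretch the path is not yet at its end: the energy there lies 57.0 kcal/mol above the minimum at the product end of the path. The calculation gives a reaction energy of -106.8 kcal/mol at B3LYP-D3(BJ)/def2-SVP in the gas phase, in electronic energy, between the minima at the two ends of the path.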